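The bonds at stake can be read off `c1ccc(C[C@@H:8]2[CH:7]=[CH:5][O:3]2)cc1>>c1ccc(C/[CH:8]=[CH:7]/[CH:5]=[O:3])cc1`. O3-C8 breaks, and no new bond forms. O3-C5 rises to a double bond, C7-C8 rises to a double bond, and C5-C7 drops to a single bond.

As drawn, from left to right, this step is a four-electron ring opening of a 2H-oxete.

The reactant as drawn is a four-membered ring with one oxygen in it. O3 links C5 and C8, and C5 carries the double bond to C7. The benzyl group stands on C8, the carbon that parts from O3, and it is still on C8 in the open chain. C5 ends up as the carbon of an aldehyde. Two questions come out of this drawing. Do O3-C5, C7-C8 and C5-C7 stay close to their drawn orders while O3-C8 opens, or do they move with it? And does charge collect on O3 or on C8 as these two atoms part?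

How long is O3-C8 at the top of the path? The calculation has O3-C8 measuring 1.48 Å at the reactant end of the path and O3-C8 measuring 2.00 Å at the transition state.

How much of that bond remains there? The bond orders are of Wiberg's kind, in the IAO basis and the charges are IAO charges, at B3LYP-D3(BJ)/def2-SVP. The breaking bond carries a bond order of 0.51 for O3-C8 at the transition state, and O3-C8 has covered 48% of the way to its product bond order.

What of O3-C5, C7-C8 and C5-C7 at that same point? The optimised structure has a bond order of 1.37 for O3-C5, a bond order of 1.25 for C7-C8 and a bond order of 1.52 for C5-C7.

Now the charge on the two atoms that part. The path starts with -0.38 e on O3 at the reactant end of the path and 0.12 e on C8. The saddle point carries -0.44 e on O3 at the transition state and 0.11 e on C8.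

Where between ring and open chain does this structure lie? The saddle point is central. Is there any stop on the way? The path runs in one stage.

How high is the climb, and where does the step end? Unless something else is named, an energy here is an electronic energy at ωB97M-V/def2-TZVP on geometries from B3LYP-D3(BJ)/def2-SVP in the gas phase, and a barrier is counted from the reactant at its lowest located minimum. The calculation gives a 25.8 kcal/mol barrier in electronic energy above the reactant at its lowest located minimum at ωB97M-V/def2-TZVP//B3LYP-D3(BJ)/def2-SVP in the gas phase. For the passage from the ring to the open chain it arrives at a -25.3 kcal/mol reaction energy in electronic energy between the separate, relaxed molecules of the two sides at ωB97M-V/def2-TZVP//B3LYP-D3(BJ)/def2-SVP in the gas phase.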